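`C=[CH:4][CH2:2][C@@H:9](N)[OH:8]`

What may be trusted here? Only the drawing, to begin with. C9 carries an amino group and the hydroxyl oxygen O8, and it is bonded to the methylene carbon C2. C2 is in turn bonded to C4, the inner carbon of a vinyl group. The reaction as drawn is `C=[CH:4][CH2:2][C@@H:9](N)[OH:8]>>N[CH:9]=[CH2:2].C=[CH:4][OH:8]`. C4-O8 forms, C2-C4 breaks and C9-O8 breaks, while C9-C2 rises to a double bond. The reacting atoms form a ring of four atoms at the transition state.

The forecaster reasoned that orbital overlap in this ring should be poor. It reasoned that the amino group on C9 would ease the loosening of C9-O8. The forecaster argued that this help would lower the barrier of the exchange. The forecaster expected O8 to begin bonding to C4 as C9-O8 lengthened, and it reasoned that C2-C4 would give way only afterwards. The forecaster pictured two stages: oxygen migration would come first and the carbon skeleton would split second. The forecaster concluded that the transition state should be central.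

Now to the calculation. For the energies, energies are given in electronic energy at B3LYP-D3(BJ)/def2-SVP in the gas phase, unless something else is named, and a barrier is counted from the minimum at the reactant end of the path. For the bonds, bond orders are Wiberg bond orders in the IAO basis.

Where does O8 stand between C4 and C9 near the start of the stretch? At 1% of the stretch of the path in which the bonds change the electronic energy at B3LYP-D3(BJ)/def2-SVP in the gas phase is 22.0 kcal/mol above the minimum at the reactant end of the path, with C4-O8 at 2.25 Å (bond order 0.05), C2-C4 at 1.51 Å (1.02), C9-O8 at 1.58 Å (0.83).

Where does the transition state lie? The transition state lies at 43% of the stretch of the path in which the bonds change. The blind forecast that the transition state would be central holds: the three forming and breaking bonds have made 45% of their change in bond order at the transition state, on average: by that measure (under 40% early, over 60% late) it is central; where it lies on the way, in per cent of the stretch, is another measure.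

How high is that saddle point? The calculation returns a 77.8 kcal/mol barrier in electronic energy above the minimum at the reactant end of the path at ωB97M-V/def2-TZVP//B3LYP-D3(BJ)/def2-SVP in the gas phase. Beside it stands a 72.9 kcal/mol barrier in electronic energy above the minimum at the reactant end of the path at B3LYP-D3(BJ)/def2-SVP in the gas phase. The blind forecast of 58.0 kcal/mol for the barrier in electronic energy above the minimum at the reactant end of the path at B3LYP-D3(BJ)/def2-SVP in the gas phase was 14.9 kcal/mol too low.

Do C9-O8 and C2-C4 go together, or one after the other? Along the path C9-O8 changes before C2-C4. Where does C2-C4 reach the midpoint of its change? C2-C4 reaches half of its change at 71% of the stretch of the path in which the bonds change. And C4-O8 set against C2-C4? The blind forecast that C4-O8 would change before C2-C4 along the path holds: along the path C2-C4 lags behind C4-O8. On the shape of the path, the forecast that the path would run in two stages does not hold: the path has a single stage.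

How much is left of C2-C4 and C9-O8 near the close of the stretch? At 99% of the stretch of the path in which the bonds change the electronic energy at B3LYP-D3(BJ)/def2-SVP in the gas phase is 34.8 kcal/mol above the minimum at the reactant end of the path, with C4-O8 at 1.38 Å (bond order 1.02), C2-C4 at 2.41 Å (0.08), C9-O8 at 2.57 Å (0.01). The point at 99% of that stretch is not the path's end: its energy stands 23.7 kcal/mol above the minimum at the product end of the path. The step carries an 11.1 kcal/mol reaction energy in electronic energy between the minima at the two ends of the path at B3LYP-D3(BJ)/def2-SVP in the gas phase.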